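Two new bonds have to be made in `CC(C)/[CH:4]=[S+:8]/[O-:3].O=[N+]([O-])c1cccc([C:7]#[CH:2])c1>>CC(C)[C@@H:4]1[S:8][O:3][CH:2]=[C:7]1c1cccc([N+](=O)[O-])c1`: C4-C7, from the sulfine carbon to the alkyne carbon that carries the aryl ring with its nitro group, and O3-C2, from the sulfine oxygen to the terminal alkyne carbon. Nothing is drawn as broken outright. C4-S8, a double bond in the sulfine, drops to a single bond, and C7-C2, a triple bond in the alkyne, stands as a double bond in the product. The atoms C4, S8, O3, C2 and C7 make up a five-membered ring in the product, and the isopropyl group stays on C4. As drawn, from left to right, this step is a 1,3-dipolar cycloaddition of a sulfine (a thiocarbonyl oxide) to an alkyne.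

The reacting atoms form a ring of five atoms at the saddle point. This saddle point and the minima on both sides were optimised at B3LYP-D3(BJ)/def2-SVP, and each other level discussed here is a single point on those geometries. How high is the saddle point above the separated molecules, and what energy lies between the two sides of the step? How far do those numbers differ from one level to another?

What follows is electronic energy at B3LYP-D3(BJ)/def2-SVP in the gas phase wherever nothing else is named, with each barrier counted from the separated molecules. For the step as drawn, the calculation gives a barrier of 8.9 kcal/mol in electronic energy above the separated molecules at B3LYP-D3(BJ)/def2-SVP in the gas phase. Across the whole step it finds a -67.2 kcal/mol reaction energy in electronic energy between the separate, relaxed molecules of the two sides at B3LYP-D3(BJ)/def2-SVP in the gas phase.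

A change of functional on the same basis set comes next. This single point yields a barrier of 8.2 kcal/mol in electronic energy above the separated molecules at PBE0-D3(BJ)/def2-SVP//B3LYP-D3(BJ)/def2-SVP in the gas phase, along with a -74.6 kcal/mol reaction energy in electronic energy between the separate, relaxed molecules of the two sides at PBE0-D3(BJ)/def2-SVP//B3LYP-D3(BJ)/def2-SVP in the gas phase. In electronic energy in the gas phase, the change from B3LYP-D3(BJ)/def2-SVP to PBE0-D3(BJ)/def2-SVP//B3LYP-D3(BJ)/def2-SVP moves the barrier, counted from the separated molecules, by 0.7 kcal/mol, which counts as about the same.

The same functional on another basis set comes after that. Here the calculation returns a barrier of 16.4 kcal/mol in electronic energy above the separated molecules at PBE0-D3(BJ)/def2-TZVP//B3LYP-D3(BJ)/def2-SVP in the gas phase, along with a -56.1 kcal/mol reaction energy in electronic energy between the separate, relaxed molecules of the two sides at PBE0-D3(BJ)/def2-TZVP//B3LYP-D3(BJ)/def2-SVP in the gas phase. In electronic energy in the gas phase, the change from B3LYP-D3(BJ)/def2-SVP to PBE0-D3(BJ)/def2-TZVP//B3LYP-D3(BJ)/def2-SVP raises the barrier, counted from the separated molecules, by 7.5 kcal/mol.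

A last single point remains, with another functional and another basis set. It comes to a barrier of 13.2 kcal/mol in electronic energy above the separated molecules at M06-2X/6-31G(d)//B3LYP-D3(BJ)/def2-SVP in the gas phase, along with a -69.7 kcal/mol reaction energy in electronic energy between the separate, relaxed molecules of the two sides at M06-2X/6-31G(d)//B3LYP-D3(BJ)/def2-SVP in the gas phase. In electronic energy in the gas phase, the change from B3LYP-D3(BJ)/def2-SVP to M06-2X/6-31G(d)//B3LYP-D3(BJ)/def2-SVP raises the barrier, counted from the separated molecules, by 4.3 kcal/mol. Outside that comparison, ωB97M-V/def2-TZVP, which benchmarks usually find more accurate, gives this step a barrier of 20.6 kcal/mol and a reaction energy of -53.4 kcal/mol on the same geometries.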